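`CC(C)(C)[C:1](=[CH2:8])/[CH:11]=[CH:5]\[CH:3]=[CH:7]/[CH3:2]`

Look at the two ends of this chain first. C8 is a methylene end on C1, and C1 also carries a tert-butyl group; C2 is a methyl carbon on C7. Between them run C11, C5 and C3. Now you can see the step as drawn: `CC(C)(C)[C:1](=[CH2:8])/[CH:11]=[CH:5]\[CH:3]=[CH:7]/[CH3:2]>>CC(C)(C)/[C:1]([CH3:8])=[CH:11]/[CH:5]=[CH:3]\[CH:7]=[CH2:2]`. What changes? H2 leaves C2 and lands on C8, so the H2-C2 bond breaks and the H2-C8 bond forms. And the double bonds? C1-C8, C5-C11 and C7-C3 each drop to a single bond, while C11-C1, C3-C5 and C2-C7 each rise to a double bond. The step drawn here, read from left to right, is a [1,7]-sigmatropic hydrogen shift.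

What would you expect from the structures alone? The forecaster reasoned that the hydrogen must pass from one face of the chain to the other. It pictured the chain coiling into a helix with H2 bridging C2 and C8. The forecaster thought that a chain of this length should reach that shape readily. The tert-butyl group on C1 should get in the way of the coil somewhat, but it should leave the approach to C8 open.

And the two sides of the reaction? The product would hold a trisubstituted alkene bearing the tert-butyl and methyl groups, and the forecaster expected a gain from it. That gain should be roughly offset by the bare vinyl end and, the forecaster mistakenly thought, by pressure between the tert-butyl group and the chain; in the drawn product the tert-butyl group lies trans to the chain, and the methyl C8 lies cis. The balance should come out slightly in favour of the product.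

One convention first: energies are given in electronic energy at ωB97M-V/def2-TZVP//B3LYP-D3(BJ)/def2-SVP in the gas phase, unless something else is named, and a barrier is counted from the reactant at its lowest located minimum. How high is the saddle point, then? The calculation gives a barrier of 27.7 kcal/mol in electronic energy above the reactant at its lowest located minimum at ωB97M-V/def2-TZVP//B3LYP-D3(BJ)/def2-SVP in the gas phase. On the height of this climb, the blind forecast of 23.0 kcal/mol for the barrier in electronic energy above the reactant at its lowest located minimum at ωB97M-V/def2-TZVP//B3LYP-D3(BJ)/def2-SVP in the gas phase was 4.7 kcal/mol too low.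

Now you move away from the bare electronic energy. Zero-point energy is the vibrational energy that a molecule keeps even at absolute zero. With that term included, you have a barrier of 25.4 kcal/mol in electronic energy with zero-point energy above the reactant at its lowest located minimum at ωB97M-V/def2-TZVP//B3LYP-D3(BJ)/def2-SVP in the gas phase. Next on the ladder stands a barrier of 24.4 kcal/mol in enthalpy above the reactant at its lowest located minimum at ωB97M-V/def2-TZVP//B3LYP-D3(BJ)/def2-SVP in the gas phase. Then comes a barrier of 27.3 kcal/mol in free energy (harmonic, 1 atm) above the reactant at its lowest located minimum at ωB97M-V/def2-TZVP//B3LYP-D3(BJ)/def2-SVP in the gas phase. What do the low modes do? Their treatment leads to a barrier of 26.7 kcal/mol in free energy (low modes after Grimme, 1 atm) above the reactant at its lowest located minimum at ωB97M-V/def2-TZVP//B3LYP-D3(BJ)/def2-SVP in the gas phase. The standard state is the last rung. The harmonic route ends with a barrier of 27.3 kcal/mol in free energy (harmonic, 1 M) above the reactant at its lowest located minimum at ωB97M-V/def2-TZVP//B3LYP-D3(BJ)/def2-SVP in the gas phase. The route after Grimme ends with a barrier of 26.7 kcal/mol in free energy (low modes after Grimme, 1 M) above the reactant at its lowest located minimum at ωB97M-V/def2-TZVP//B3LYP-D3(BJ)/def2-SVP in the gas phase.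

Where does the step lead? The path ends with a 0.6 kcal/mol reaction energy in electronic energy between the minima at the two ends of the path at ωB97M-V/def2-TZVP//B3LYP-D3(BJ)/def2-SVP in the gas phase. The same two minima have a 0.1 kcal/mol reaction energy in electronic energy between the minima at the two ends of the path at B3LYP-D3(BJ)/def2-SVP in the gas phase. The separate molecules show a -1.7 kcal/mol reaction energy in electronic energy between the separate, relaxed molecules of the two sides at ωB97M-V/def2-TZVP//B3LYP-D3(BJ)/def2-SVP in the gas phase. The blind forecast of -2.0 kcal/mol for the reaction energy in electronic energy between the separate, relaxed molecules of the two sides at ωB97M-V/def2-TZVP//B3LYP-D3(BJ)/def2-SVP in the gas phase was 0.3 kcal/mol too low, which counts as a hit.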